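`N[C:9]1=[C:5](N)[C:4](=O)[N:3]=N1`

Let us start with the ring of four atoms in which the bonds change: C9, C5, C4 and N3. We draw the reactant, `N[C:9]1=[C:5](N)[C:4](=O)[N:3]=N1`, and mark them. C9 carries an amino group and is doubly bonded to C5, which carries the other amino group. C5 is joined to the carbonyl carbon C4, and C4 is joined to N3. N3 is doubly bonded to the remaining ring nitrogen, and that nitrogen is joined back to C9. The molecule as drawn is thus a ring of five atoms.

Now the product, `N[C:9]1([C:5](N)=[C:4]=O)N=[N:3]1`. Here C4 has no nitrogen neighbour any more; it stands at the end of a chain, doubly bonded to its oxygen and doubly bonded to C5. C9 has become the shared corner of a ring of three atoms, made of C9 and the two nitrogens. The bookkeeping goes like this. C9-N3 forms. C4-N3 breaks. C9-C5 drops to a single bond. C4-C5 rises to a double bond. N3 simply changes its carbon partner, from one end of the three-carbon unit to the other.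

What do we want to know? Do the bond that breaks and the bond that forms change together, or one after the other? Where on the way does the transition state lie? And how high is the climb?

Before we walk the path we fix our conventions: barriers are counted from the minimum at the reactant end of the path; unless something else is named they are given in electronic energy, in the gas phase, at B3LYP-D3(BJ)/def2-SVP. Also, the bond orders are of Wiberg's kind, in the IAO basis.

We set off from the reactant end and keep our eyes on N3 and its two carbon partners, the one it holds and the one it is to take. At our first stop, 24% into the stretch of the path in which the bonds change, the electronic energy at B3LYP-D3(BJ)/def2-SVP in the gas phase stands at 24.7 kcal/mol above the minimum at the reactant end of the path; C9-N3 is 2.18 Å long (bond order 0.05), C4-N3 is 1.95 Å long (0.60).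

Both distances from N3 are on the board now, each with its bond order. Next we look at the same two contacts much further on, close to the top of the profile, and ask what N3 holds there on either side. At that stop, 75% into that stretch the energy stands at 53.3 kcal/mol; C9-N3 is 1.84 Å long (bond order 0.51), C4-N3 is 2.45 Å long (0.13).

The two stops stand one under the other on the board, and everyone can compare the columns for themselves. On the matter of sequence, along the path C4-N3 changes before C9-N3. For the position of the saddle point, the transition state lies at 74% of the stretch of the path in which the bonds change.

That leaves the height of the climb. For the path we have just walked, the calculation finds a barrier in electronic energy above the minimum at the reactant end of the path at B3LYP-D3(BJ)/def2-SVP in the gas phase that comes to 53.4 kcal/mol. On the same geometries, the second method yields a barrier in electronic energy above the minimum at the reactant end of the path at ωB97M-V/def2-TZVP//B3LYP-D3(BJ)/def2-SVP in the gas phase that comes to 54.3 kcal/mol.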